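`N#Cc1ccc([N:5]=[N+:1]=[N-:9])cc1.CO/[CH:2]=[CH:8]/C`

Start from the ring of five atoms in which the bonds change: N5, N1 and N9 come from `N#Cc1ccc([N:5]=[N+:1]=[N-:9])cc1`, C2 and C8 from `CO/[CH:2]=[CH:8]/C`. N5 carries the cyanophenyl ring and N9 is the terminal nitrogen, with N1 in the middle. C2 carries the methoxy group, C8 the methyl group. Both paths start from this same pair of molecules. The azide has two ends and the double bond has two ends, so there are two ways to pair them.

One pairing is drawn as `N#Cc1ccc([N:5]=[N+:1]=[N-:9])cc1.CO/[CH:2]=[CH:8]/C>>CO[C@H:2]1[N:9]=[N:1][N:5](c2ccc(C#N)cc2)[C@@H:8]1C`. Here N5-C8 forms and N9-C2 forms, and the product `CO[C@H]1N=NN(c2ccc(C#N)cc2)[C@@H]1C` has the methoxy-bearing carbon at the terminal nitrogen. The other pairing is drawn as `N#Cc1ccc([N:5]=[N+:1]=[N-:9])cc1.CO/[CH:2]=[CH:8]/C>>CO[C@H:2]1[N:5](c2ccc(C#N)cc2)[N:1]=[N:9][C@@H:8]1C`. Here N5-C2 forms and N9-C8 forms, and the product `CO[C@@H:2]1[C@@H:8](C)[N:9]=[N:1][N:5]1c1ccc(C#N)cc1` has the methoxy-bearing carbon at the substituted nitrogen. Each product holds a five-membered ring with three nitrogens in a row. On both paths N5-N1 drops to a single bond, and C2-C8 drops to a single bond as well.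

Open questions, for later me: how long are the two new bonds at each transition state, and how far has each come? How high is each barrier? Which pairing has the lower one, and what differs between the two saddle points?

Bond orders are Wiberg bond orders in the IAO basis, at B3LYP-D3(BJ)/def2-SVP. Follow one pairing, N5-C8 with N9-C2, to its saddle point. The optimised structure has N5-C8 at 2.17 Å and N9-C2 at 2.17 Å at the transition state of the methoxy-bearing carbon at terminal nitrogen path. In terms of bond order, N5-C8 has covered 32% of the way to its product bond order, and N9-C2 has covered 36% of the way to its product bond order.

Now the other pairing, N5-C2 with N9-C8. The calculation finds N5-C2 at 2.33 Å and N9-C8 at 2.04 Å at the transition state of the methoxy-bearing carbon at substituted nitrogen path. Here N5-C2 has covered 23% of the way to its product bond order, and N9-C8 has covered 43% of the way to its product bond order.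

Next question: how high does each saddle point stand? What follows is electronic energy at ωB97M-V/def2-TZVP on geometries from B3LYP-D3(BJ)/def2-SVP in the gas phase, with each barrier counted from the separated molecules, wherever nothing else is named. Setting the two paths side by side, going from the methoxy-bearing carbon at substituted nitrogen path to the methoxy-bearing carbon at terminal nitrogen path raises the barrier in electronic energy above the separated molecules at ωB97M-V/def2-TZVP//B3LYP-D3(BJ)/def2-SVP in the gas phase by 4.0 kcal/mol, from 17.8 kcal/mol to 21.8 kcal/mol. The methoxy-bearing carbon at substituted nitrogen path is favoured over the methoxy-bearing carbon at terminal nitrogen path, of the paths computed.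

What differs between the two transition states? Look inside each structure and ask whether its two new bonds are alike. N9-C8 at the transition state of the methoxy-bearing carbon at substituted nitrogen path, 2.04 Å, is shorter than N5-C2, 2.33 Å. On bond order for that same pair, at the transition state of the methoxy-bearing carbon at substituted nitrogen path, N9-C8 is further along than N5-C2. For the other pairing, N5-C8 at the transition state of the methoxy-bearing carbon at terminal nitrogen path, 2.17 Å, and N9-C2, 2.17 Å, are about the same.

Where does each saddle point lie along its path? The transition state is early in both paths.

Now the far ends of the two paths, the two ring products. The reaction energy in electronic energy between the separate, relaxed molecules of the two sides at ωB97M-V/def2-TZVP//B3LYP-D3(BJ)/def2-SVP in the gas phase on the methoxy-bearing carbon at terminal nitrogen path, -32.1 kcal/mol, is higher than that on the methoxy-bearing carbon at substituted nitrogen path, -34.9 kcal/mol.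

Last check for my notes, the same pair of saddle points once more: the barrier in electronic energy above the separated molecules at B3LYP-D3(BJ)/def2-SVP in the gas phase on the methoxy-bearing carbon at terminal nitrogen path, 14.8 kcal/mol, is higher than that on the methoxy-bearing carbon at substituted nitrogen path, 10.8 kcal/mol.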